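`CCOC(=O)[C:2]1=[CH:5][CH2:8][S:3][CH:4]=[CH:7]1`

The ester group sits on C2, and C2 stands next to C5 and C7. C8 is the saturated ring carbon, a methylene between S3 and C5. On its other side S3 is bonded to C4. The ring as drawn has six atoms, one of them sulfur, and it holds two double bonds.

What do the two sides of the reaction look like? The step as drawn is `CCOC(=O)[C:2]1=[CH:5][CH2:8][S:3][CH:4]=[CH:7]1>>CCOC(=O)/[C:2]([CH:5]=[CH2:8])=[CH:7]/[CH:4]=[S:3]`.

As drawn, from left to right, this step is a six-electron ring opening of a 2H-thiopyran, in which the bond from sulfur to the saturated ring carbon breaks, to an open-chain thiocarbonyl compound with a cis middle double bond.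

S3-C8 breaks. S3-C4, C8-C5 and C2-C7 each rise to a double bond, while C5-C2 and C7-C4 each drop to a single bond.

What should that exchange cost? From the structures one would expect the open form to lie above the ring, since a carbon-sulfur single bond would give way to a weak carbon-sulfur pi bond. The forecaster reasoned that overlap between carbon and the larger sulfur would be poor. It reasoned that conjugation along the open chain would recover part of that cost. The barrier should exceed the reaction energy by the intrinsic cost of reorganising the bonds. The forecaster thought that soft carbon-sulfur bonds would ease the stretching, and it reasoned that the ester on C2 should stabilise the developing conjugation.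

How high is the saddle point? The setting, unless another is named: electronic energy, ωB97M-V/def2-TZVP//B3LYP-D3(BJ)/def2-SVP, the gas phase, with a barrier measured from the reactant at its lowest located minimum. The calculation finds a barrier of 33.3 kcal/mol in electronic energy above the reactant at its lowest located minimum at ωB97M-V/def2-TZVP//B3LYP-D3(BJ)/def2-SVP in the gas phase. The blind forecast of 31.0 kcal/mol for the barrier in electronic energy above the reactant at its lowest located minimum at ωB97M-V/def2-TZVP//B3LYP-D3(BJ)/def2-SVP in the gas phase was 2.3 kcal/mol too low.

What does the kind of energy do to that figure? With zero-point energy the step has a barrier of 31.9 kcal/mol in electronic energy with zero-point energy above the reactant at its lowest located minimum at ωB97M-V/def2-TZVP//B3LYP-D3(BJ)/def2-SVP in the gas phase. Enthalpy gives a barrier of 31.9 kcal/mol in enthalpy above the reactant at its lowest located minimum at ωB97M-V/def2-TZVP//B3LYP-D3(BJ)/def2-SVP in the gas phase. Free energy gives a barrier of 31.8 kcal/mol in free energy (harmonic, 1 atm) above the reactant at its lowest located minimum at ωB97M-V/def2-TZVP//B3LYP-D3(BJ)/def2-SVP in the gas phase. At B3LYP-D3(BJ)/def2-SVP in the gas phase, free energy (harmonic, 1 atm) in place of electronic energy lowers the barrier, counted from the reactant at its lowest located minimum, by 1.5 kcal/mol.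

The treatment of low modes after Grimme gives each vibration an entropy between that of a harmonic oscillator and that of a free rotor, closer to the rotor the softer the vibration, while zero-point energy and enthalpy stay harmonic. Treated that way, the step has a barrier of 31.8 kcal/mol in free energy (low modes after Grimme, 1 atm) above the reactant at its lowest located minimum at ωB97M-V/def2-TZVP//B3LYP-D3(BJ)/def2-SVP in the gas phase. The other standard state gives a barrier of 31.8 kcal/mol in free energy (low modes after Grimme, 1 M) above the reactant at its lowest located minimum at ωB97M-V/def2-TZVP//B3LYP-D3(BJ)/def2-SVP in the gas phase.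

What do other levels of theory make of the step? The barrier in electronic energy above the reactant at its lowest located minimum in the gas phase, always with the saddle point and the minima on both sides as optimised at B3LYP-D3(BJ)/def2-SVP, comes to 25.3 kcal/mol at B3LYP-D3(BJ)/def2-SVP, 25.0 kcal/mol at B3LYP-D3(BJ)/6-31G(d), 32.5 kcal/mol at ωB97X-D/def2-TZVP and 33.3 kcal/mol at ωB97M-V/def2-TZVP. Set against B3LYP-D3(BJ)/def2-SVP, B3LYP-D3(BJ)/6-31G(d)//B3LYP-D3(BJ)/def2-SVP moves the barrier, counted from the reactant at its lowest located minimum, by 0.3 kcal/mol: the two values count as about the same; both barriers are in electronic energy in the gas phase. Set against B3LYP-D3(BJ)/def2-SVP, ωB97X-D/def2-TZVP//B3LYP-D3(BJ)/def2-SVP raises the barrier, counted from the reactant at its lowest located minimum, by 7.2 kcal/mol; both barriers are in electronic energy in the gas phase.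

Where does the step lead? The opening has a reaction energy of 24.0 kcal/mol in electronic energy between the reactant and the product, each at its lowest located minimum at ωB97M-V/def2-TZVP//B3LYP-D3(BJ)/def2-SVP in the gas phase. The blind forecast of 15.0 kcal/mol for the reaction energy in electronic energy between the reactant and the product, each at its lowest located minimum at ωB97M-V/def2-TZVP//B3LYP-D3(BJ)/def2-SVP in the gas phase was 9.0 kcal/mol too low. The path itself has a reaction energy of 28.7 kcal/mol in electronic energy between the minima at the two ends of the path at ωB97M-V/def2-TZVP//B3LYP-D3(BJ)/def2-SVP in the gas phase. The calculation also gives a reaction energy of 23.0 kcal/mol in electronic energy between the minima at the two ends of the path at B3LYP-D3(BJ)/def2-SVP in the gas phase.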